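Take `CC(=O)[C:9]#[N+:7][O-:5].COC[C:6]#[CH:4]>>COC[c:6]1[c:9](C(C)=O)[n:7][o:5][cH:4]1` and look for the bonds that have to be made and broken between the labelled atoms. The step drawn here, read from left to right, is a 1,3-dipolar cycloaddition of a nitrile oxide to an alkyne.

The new bonds are two: C9-C6, from the carbon of the nitrile oxide to the inner carbon of the alkyne, and O5-C4, from the oxygen of the nitrile oxide to the terminal carbon of the alkyne. Nothing on the drawing is broken outright. C9-N7 and C6-C4 are triple bonds on the left and ring bonds on the right, and neither is triple in the product.

The left side holds two molecules. The nitrile oxide `CC(=O)[C:9]#[N+:7][O-:5]` has the chain C9, N7, O5, with a formal positive charge on N7 and a formal negative charge on O5, and an acetyl group stands on C9. The alkyne `[CH:4]#[C:6]COC` has a hydrogen on C4 and a methoxymethyl group on C6.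

The right side holds one molecule, the isoxazole `COC[c:6]1[cH:4][o:5][n:7][c:9]1C(C)=O`, a five-membered ring of three carbons, one nitrogen and one oxygen, with no formal charge. Its acetyl and methoxymethyl groups stand on neighbouring ring carbons, C9 and C6.

The comparison is of electronic energies in the gas phase; a reaction energy is the difference between the separate, relaxed molecules of the two sides; the two levels differ in how the energy is computed, not in the structures: the geometries are those of B3LYP-D3(BJ)/def2-SVP. From B3LYP/def2-SVP to B3LYP-D3(BJ)/def2-SVP this step's reaction energy goes from -80.7 kcal/mol to -86.3 kcal/mol, a shift of -5.6 kcal/mol. Among the 231 steps counted for this class, the median shift is -7.0 kcal/mol, with eight of ten between -8.5 kcal/mol and -5.4 kcal/mol; this step, one of those counted, lies inside that span. As to a further step of the class, the class's rule gives that step's reaction energy at B3LYP-D3(BJ)/def2-SVP as the one at B3LYP/def2-SVP less 7.0 kcal/mol, with a margin of 1.6 kcal/mol (how far that span reaches from its median); what the margin covers is the shift's spread among the counted steps, not the error of either level. On this step: -80.7 kcal/mol less 7.0 kcal/mol gives -87.7 kcal/mol; the value computed at B3LYP-D3(BJ)/def2-SVP is -86.3 kcal/mol; the difference, 1.4 kcal/mol, is inside the margin.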